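Start at the reactant end of the path, before any bond has started to change. The reacting atoms there form an open chain, and the step as drawn reads `C[C:3]#[N+:5][CH-:8][C:6](C1CCCC1)=[CH2:4]>>C[C:3]1=[N:5][CH:8]=[C:6](C2CCCC2)[CH2:4]1`. The step drawn here, read from left to right, is a 1,5-electrocyclisation of a C-vinyl nitrile ylide.

I read a structure like this the way I read any scheme in a notebook: atom by atom, along the chain. Five atoms take part, running from C3 through N5, C8 and C6 to C4. C3 carries a methyl group and is joined to N5 by a triple bond as drawn. N5 carries the formal plus charge and has no group of its own. C8 carries the formal minus charge and one hydrogen. C6 carries a cyclopentyl group and is joined to C4 by a double bond. C4 is a methylene end with two hydrogens. No other group sits on any of these five atoms.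

Now the other side of the arrow. The product is `C[C:3]1=[N:5][CH:8]=[C:6](C2CCCC2)[CH2:4]1`, and it carries no formal charges. It holds a five-membered ring with one nitrogen in it. The substituents stay where they were: the methyl group on C3 and the cyclopentyl group on C6. C8 keeps its one hydrogen, and C4 keeps its two, now as a methylene group in the ring between C6 and C3.

Then the bookkeeping of the bonds. One new bond forms in this step: C3-C4, which joins the two ends of the five-atom chain and closes the ring. No bond breaks outright. Three bonds change as drawn. C3-N5 goes from a triple bond to a double bond, so C3 and N5 stay joined. C6-C4 drops to a single bond. C8-C6 rises to a double bond. C8-N5 is drawn as a single bond on both sides of the arrow, and the drawing shows no change there. The carbon-carbon double bond of the chain has thus moved one atom along, and the two formal charges are gone.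

That is all the structures tell. How far along the way from chain to ring does the saddle point stand?

Counted from the minimum at the reactant end of the path, the energies are electronic, at B3LYP-D3(BJ)/def2-SVP in the gas phase; how far a bond has come is measured by the share made of its change in Wiberg bond order from end to end of the path. 12.3 kcal/mol up to the saddle point, -42.9 kcal/mol from end to end of the path. The saddle point has C3-C4 at 2.45 Å (bond order 0.31). The 66 steps of its class, computed alike, have a median of 25% for how far the forming bond has come at the saddle point, and eight of ten lie between 24% and 25%; here it is 25%: this step lies at the upper edge of that span, within a point of its end. Halved at the median of their reaction energies, -42.9 kcal/mol, these steps show a median of 24% at the saddle points of the more downhill half and of 25% in the other half: within a point of each other: in this class the two halves do not part; this step is of the more downhill half. Its class beside two others computed alike, in the order of their median reaction energies; each gives that median and the median of how far the bonds have come at the saddle points: this step's own class, 66 steps: -42.9 kcal/mol, 25%; 153 steps of the kind a hetero-Diels-Alder reaction of a heterodiene with an alkene: -28.7 kcal/mol, 36%; 138 steps of the kind a [1,5]-sigmatropic shift of an acyl group around a cyclopentadiene ring: -1.4 kcal/mol, 50%. On a next step of this step's class allow for one point to either side of the class's median: eight of ten or more of its steps lie within that. This step's reaction energy is better taken from ωB97M-V/def2-TZVP, which on the same geometries gives -51.4 kcal/mol. At ωB97M-V/def2-TZVP the median reaction energy for this step's class would be about -51 kcal/mol in place of -42.9 kcal/mol.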